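`C[Si](C)(C)[C@H:2]1[CH:6]=[C:8](C(F)(F)F)[O:5]1>>C[Si](C)(C)/[CH:2]=[CH:6]/[C:8](C(F)(F)F)=[O:5]`

`COc1ccc([C@@H:2]2[CH:6]=[C:8](C(F)(F)F)[O:5]2)cc1>>COc1ccc(/[CH:2]=[CH:6]/[C:8](C(F)(F)F)=[O:5])cc1`

Taken from left to right as drawn, the one reaction is a four-electron ring opening of a 2H-oxete and so is the other.

The two reactions differ in a single group, the one on C2: a trimethylsilyl group in the trimethylsilyl member, a 4-methoxyphenyl group in the 4-methoxyphenyl member. On the left-hand side of each reaction stands a four-membered ring of C2, C6, C8 and O5, with a double bond between C6 and C8. On the right-hand side of each stands an open chain with a ketone at C8, which carries a trifluoromethyl group. The ring bond O5-C2 breaks. O5-C8 rises to a double bond, the carbonyl of the ketone. C6-C2 rises to a double bond. C8-C6 drops to a single bond. C2 is a stereocentre on the left-hand side; on the right-hand side it is a doubly bonded carbon, and its group and C8 stand trans across C6-C2. In the trimethylsilyl member, a silicon atom with three methyl groups is bound directly to C2. In the 4-methoxyphenyl member, a benzene ring is bound to C2 through one ring carbon, and the methoxy group sits on the ring carbon opposite. On both sides the changed group stands directly on C2, an atom whose bonds change. C6 is next to C2 on both sides, and O5 is next to C2 on the left-hand side. Two atoms separate the group from C8 on both sides.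

Either member's reaction energy is a difference between the reactant and the product, each at its lowest located minimum: right-hand side less left-hand side; gas phase and electronic energy are common to the four reaction energies; reactants and products keep the structures optimised at B3LYP-D3(BJ)/def2-SVP, at whichever level their energy is computed; which member has the lower, that is the more negative, reaction energy is said only for differences above 1.0 kcal/mol.

At B3LYP-D3(BJ)/def2-SVP the trimethylsilyl member shows a reaction energy of -27.7 kcal/mol, the 4-methoxyphenyl member one of -34.6 kcal/mol: the 4-methoxyphenyl member is lower in reaction energy by 6.9 kcal/mol.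

The trimethylsilyl member has a reaction energy of -29.5 kcal/mol at B3LYP-D3(BJ)/def2-TZVP, the 4-methoxyphenyl member one of -35.1 kcal/mol: a difference of 5.6 kcal/mol, and the 4-methoxyphenyl member lies lower.

Subtracting the trimethylsilyl member's reaction energy from the 4-methoxyphenyl member's gives the energy of a formal exchange: the 4-methoxyphenyl member's reaction forwards, the trimethylsilyl member's backwards.

The step from B3LYP-D3(BJ)/def2-SVP to B3LYP-D3(BJ)/def2-TZVP changes the reaction energy of the trimethylsilyl member by -1.8 kcal/mol and that of the 4-methoxyphenyl member by -0.5 kcal/mol; the difference between the two changes by 1.3 kcal/mol, from -6.9 kcal/mol to -5.6 kcal/mol.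

From 264 reactions of this class 368 pairs were formed and counted: one reaction energy shifts by 0.9 kcal/mol and a pair's difference by 0.6 kcal/mol (median sizes); in eight pairs out of ten the difference changes by 1.2 kcal/mol at most; for the 303 pairs that can be ranked at B3LYP-D3(BJ)/def2-SVP, the ranking at B3LYP-D3(BJ)/def2-TZVP is the same in 286, reversed in none and too close to call in 17; that count includes this pair.

If a further pair from the class is to be judged, take the difference as it stands at B3LYP-D3(BJ)/def2-SVP and use that value at B3LYP-D3(BJ)/def2-TZVP: eight pairs out of ten stay within 1.2 kcal/mol; the ranking is kept in 286 of 303 ranked pairs; one reaction energy alone shifts by 0.9 kcal/mol in the median, more than the 0.6 kcal/mol of a difference but short of double; the counts compare one setting with the other and give no verdict on either level.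

For this pair the rule is off by 1.3 kcal/mol, a miss outside the 1.2 kcal/mol that covers eight pairs in ten; the ranking is the same both times: the 4-methoxyphenyl member lies lower at B3LYP-D3(BJ)/def2-SVP and at B3LYP-D3(BJ)/def2-TZVP.

How often such an estimate holds was counted on some computed cases of the class; for further cases it may hold less often.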